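The forecaster in this case could see the drawn structures, the two bonds that change, the level and the medium; it could see no energy and no geometry of any transition state. The reaction as drawn is `c1cc2n[c:7]([Cl:6])c(nc2cc1OC)SC.c1c[n-:2]cc1>>c1c(cc2nc([c:7](-[n:2]3cccc3)nc2c1)SC)OC.[Cl-:6]`. The step is an attack of an anion on an aromatic carbon that carries a halogen. In the substrate C7 bears Cl6 and is bonded to a ring nitrogen and to the ring carbon that carries the methylthio group. The methoxy group stands on the other ring of the fused pair. In the pyrrolide, a ring of five atoms, N2 bears the formal negative charge. C7-N2 forms and C7-Cl6 breaks.

The forecaster reasoned that the ring nitrogen beside C7 would activate that carbon strongly. It expected negative charge to spread onto that nitrogen and across the fused ring. The forecaster judged the pyrrolide a moderate nucleophile since its charge would be shared around its ring. It expected the methylthio and methoxy groups to donate a little electron density and to raise the barrier slightly. The forecaster thought that the ring nitrogens should outweigh both groups. It reasoned that disturbing the ring at C7 would add to the cost. The forecaster inferred a value for the barrier from these points.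

For the geometry, the forecaster judged chloride a good leaving group. It reasoned that chloride should depart easily once C7 was pyramidalised. It expected C7-Cl6 to be clearly stretched at the transition state. The forecaster pictured C7-N2 as well formed but long at that point.

The geometries and energies were computed with a neural network potential named OrbMol v2. Gas-phase electronic energy is meant, counted from the complex of both partners. For the height of this step the calculation yields a barrier of 7.9 kcal/mol. The blind guess of 10.0 kcal/mol for the barrier lies 2.1 kcal/mol over the calculated value. Next comes a reaction energy of -36.1 kcal/mol between the minima at either end, the products staying together as one complex. The start is one located arrangement of the partners, in one conformer, which need not be the lowest.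

Wiberg bond orders and charges come from GFN2-xTB. Turning to the bond to chlorine, the reactant side has C7-Cl6 at 1.74 Å at the start of the path. At the saddle point the structure carries a C7-Cl6 bond order of 0.91 at the transition state beside C7-Cl6 measuring 1.77 Å in the transition structure. The guess of 2.02 Å for C7-Cl6 is 0.25 Å longer than the calculated value. For the new bond, the product has C7-N2 at 1.41 Å at the product end. The transition state carries a C7-N2 bond order of 0.34 at the saddle with C7-N2 measuring 2.06 Å in the transition state. The forecast of 1.85 Å for C7-N2 is 0.21 Å shorter than the calculated value. The potential was fitted to ωB97M-V/def2-TZVPD. The energy of the saddle point was lowered by three tenths of a kcal/mol, to match DFT on like steps.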